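`COC(=O)C[C:6](=[CH2:5])[CH2:4][S@@:7](C)=[O:1]`

Sulfur S7 in `COC(=O)C[C:6](=[CH2:5])[CH2:4][S@@:7](C)=[O:1]` has three neighbours: a methyl group, the doubly bonded oxygen O1 and the methylene carbon C4. C4 links S7 to C6, which stands in a double bond to the unsubstituted methylene end C5. C6 also bears a third neighbour, a methylene group joined to the carbonyl carbon of a methyl ester group. C4 and C5 each carry two hydrogens. O1 and C5 are separated in the chain by S7, C4 and C6. In one step, O1 bonds to the alkene end: the C5-O1 bond forms and the C4-S7 bond breaks. The reacting atoms O1, S7, C4, C6 and C5 make up a ring of five atoms at the transition state. In the same step, C6-C4 rises to a double bond, C5-C6 drops to a single bond and S7-O1 drops to a single bond. In `COC(=O)C[C:6]([CH2:5][O:1][S:7]C)=[CH2:4]`, C5 now bears O1, which links it to S7, and C4 is a methylene end on C6. The numbers of 32 reactions of our own computing, each, as drawn, a [2,3]-sigmatropic rearrangement of an allylic sulfoxide or selenoxide (the Mislow-Evans type), stand together on a card (a summary in numbers, counted over reactions of one class) of this reaction's class; without exception they start from allyl methyl sulfoxide, an allyl methyl sulfoxide with a group on the middle carbon, an (E) group on the far end carbon or two methyl groups on the far end carbon of the allyl part, or a sulfoxide with an unsubstituted allyl group and a carbon group other than methyl on sulfur; in all they have 6 to 11 non-hydrogen atoms. At ωB97M-V/def2-TZVP//B3LYP-D3(BJ)/def2-SVP in the gas phase, all energies are electronic; a barrier counts from the minimum at the reactant end of the path. Half of the card's barriers lie under 25.6 kcal/mol, half over it; the middle eight tenths reach from 23.8 kcal/mol to 28.6 kcal/mol. On its own members, one left out at a time, the card's estimate errs by 1.6 kcal/mol on the mean and stays within two kcal/mol for 75% of them. For this reaction, left out of the count, the card says 25.6 kcal/mol. 28.6 kcal/mol is the barrier from this reaction's own calculation. Among the card's barriers this one lies at the upper edge of the span that holds eight of ten, within 0.1 kcal/mol of that end. The estimate stands 3.0 kcal/mol too low, which is larger than the 1.6 kcal/mol that the card errs by on the mean. At the saddle point, C5-O1 spans 2.02 Å to 2.12 Å over the card's middle eight tenths, is estimated at 2.07 Å and calculated at 2.07 Å; C4-S7 spans 2.42 Å to 2.54 Å over the card's middle eight tenths, is estimated at 2.48 Å and calculated at 2.51 Å.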